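`C[c:6]1[n:4][n:2][cH:5][n:11][n:7]1.CC[C:10]#[C:1]C`

In the azine, the ring carbon C6 carries a methyl group and the ring carbon C5 a hydrogen; of the two alkyne carbons, C10 carries an ethyl group and C1 a methyl group: `C[c:6]1[n:4][n:2][cH:5][n:11][n:7]1.CC[C:10]#[C:1]C>>CC[C:10]1=[C:1](C)[C@H:5]2[N:2]=[N:4][C@:6]1(C)[N:7]=[N:11]2`. The step drawn here, read from left to right, is a Diels-Alder reaction of an azine with an alkyne. The azine is a six-membered ring with the atoms in the sequence C6, N4, N2, C5, N11, N7, which places the two carbons opposite each other, each between two nitrogens. The alkyne is an open chain of five carbons with the triple bond C10-C1 inside it. Two bonds form between the molecules: C6-C10 joins the methyl-bearing ring carbon to the ethyl-bearing alkyne carbon, and C5-C1 joins the hydrogen-bearing ring carbon to the methyl-bearing alkyne carbon. C10-C1 is a double bond in the product. In the ring, C6-N7, C6-N4, N2-C5 and N11-C5 each drop to a single bond, while N7-N11 and N4-N2 each rise to a double bond. The product is a bicycle: the bridgeheads C6, bearing the methyl group, and C5, bearing the hydrogen, each have four single bonds and are linked by three two-atom bridges, C10-C1, N4-N2 and N7-N11. Gas phase, electronic energies, barriers from the separated molecules; the geometries come from B3LYP-D3(BJ)/def2-SVP. At B3LYP/def2-SVP this step's barrier is 25.3 kcal/mol, at B3LYP-D3(BJ)/def2-SVP 15.0 kcal/mol: a move by -10.3 kcal/mol. That move has a median of -9.1 kcal/mol in its class (182 steps computed alike) and runs from -10.9 kcal/mol to -7.2 kcal/mol in eight of ten: this step lies inside that span. The B3LYP-D3(BJ)/def2-SVP barrier of a next step computed alike is estimated from its B3LYP/def2-SVP barrier by adding the class's median, and 1.9 kcal/mol is the allowance: in the class itself that held for eight of ten or more of the steps. Taken as it is, this step's barrier at B3LYP/def2-SVP misses the one at B3LYP-D3(BJ)/def2-SVP by 10.3 kcal/mol; the sum with the median, 16.2 kcal/mol, is 1.2 kcal/mol off, within the allowance. This step is itself among the 182 steps counted.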